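You have two bonds to account for in `COC(=O)C1CC[C:9](=[O+:4][O-:2])[CH2:3]C1>>COC(=O)[C@H]1CC[C:9]([O:4][OH:2])=[CH:3]C1`: H3-O2 has to be made and H3-C3 has to be broken. The step drawn here, read from left to right, is a 1,4-shift of a hydrogen from the syn alkyl group of a carbonyl oxide to its end oxygen. What is the reactant, then? You are looking at a six-membered carbon ring that carries a methyl ester group on one ring carbon. Where is the carbonyl oxide? It stands on C9, the ring carbon opposite the one with the ester group: C9 is double-bonded to O4, O4 carries the formal positive charge, and O2, bonded to O4, carries the formal negative charge. Which atom gives up the hydrogen? That is C3, a ring methylene next to C9, which holds H3 and one further hydrogen. Now read the product. The former H3 is bonded to O2, C3-C9 rises to a double bond, and C9-O4 drops to a single bond. You have a neutral ring alkene: C9 bears a hydroperoxide group through O4, C3 bears one hydrogen, and both formal charges are gone. Harmonic frequencies, geometries and energies all come from B3LYP-D3(BJ)/def2-SVP, gas phase; both barriers are heights above the reactant at its lowest located minimum; throughout this class one molecule passes through the saddle point. To the electronic barrier is added the change in zero-point energy, the energy that a molecule's vibrations keep even at absolute zero. With zero-point energy the barrier of this step reads 12.2 kcal/mol, in electronic energy 14.9 kcal/mol: they differ by the correction, -2.7 kcal/mol. With 63 of the class's steps counted the median correction is -2.7 kcal/mol; four in five range from -3.1 kcal/mol to -2.4 kcal/mol; the step told here lies inside that range. Expect a further step's barrier with zero-point energy to be its electronic barrier less 2.7 kcal/mol, with a margin of 0.4 kcal/mol, as in at least four of five counted steps of the class. For this step the median correction gives 12.2 kcal/mol, the computed barrier 12.2 kcal/mol: a gap of 0.0 kcal/mol, inside the margin.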